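Notes to self on the ring closure of `[O-][C:6](=[CH2:3])/[NH+:2]=[CH:7]\[CH3:5]` to `O=[C:6]1[CH2:3][CH2:5][CH2:7][NH:2]1`. Bonds to be made: C7-H5 and C3-C5. Bond to be broken: C5-H5. That is the whole list of bonds that are made or broken outright.

Reading the reactant as drawn: C6 carries the negatively charged oxygen and a double bond to the methylene carbon C3. N2 is the positively charged nitrogen, attached to C6 and double-bonded to C7. C7 carries the methyl carbon C5, and H5 is one of the hydrogens on C5. In the product, the former H5 sits on C7, C5 is joined to C3, and the chain C6, C3, C5, C7, N2 is closed into a five-membered lactam ring with the oxygen now drawn as a carbonyl. Alongside this, C7-N2 drops to a single bond and C3-C6 drops to a single bond.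

So the hydrogen moves from C5 to its neighbour C7, and the carbon it leaves has to reach C3 at the other end of the chain. The whole thing is written as one step: `[O-][C:6](=[CH2:3])/[NH+:2]=[CH:7]\[CH3:5]>>O=[C:6]1[CH2:3][CH2:5][CH2:7][NH:2]1`.

Questions to carry along the path. Where in the stretch of bond changes does the transition state lie? How high is it? Does the carbon-carbon bond close in step with the hydrogen shift, or does one of them run in front? And where do the three bonds stand at the end of the stretch?

Conventions, so I do not have to look them up again: unless something else is named, an energy here is an electronic energy at B3LYP-D3(BJ)/def2-SVP in the gas phase, and a barrier is counted from the minimum at the reactant end of the path. Also, the bond orders are of Wiberg's kind, in the IAO basis.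

On the overall shape, the path has a single stage. That leaves one saddle point to locate, and the transition state lies at 33% of the stretch of the path in which the bonds change.

The thing to look at just short of that saddle point is H5 between its two carbons, and the gap between C3 and C5. In the calculation, at 27% of the stretch of the path in which the bonds change the electronic energy at B3LYP-D3(BJ)/def2-SVP in the gas phase is 57.4 kcal/mol above the minimum at the reactant end of the path, with C7-H5 at 1.48 Å (bond order 0.29), C3-C5 at 2.51 Å (0.15), C5-H5 at 1.34 Å (0.54).

Now the height of the top itself. The optimised saddle point corresponds to a barrier in electronic energy above the minimum at the reactant end of the path at B3LYP-D3(BJ)/def2-SVP in the gas phase that comes to 59.5 kcal/mol. A single-point check on the same geometries gives a barrier in electronic energy above the minimum at the reactant end of the path at ωB97M-V/def2-TZVP//B3LYP-D3(BJ)/def2-SVP in the gas phase that comes to 60.8 kcal/mol.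

Next, the sequence question for the hydrogen leaving C5 and the ring closing. The markers I want are the places where each bond passes the middle of its own change. For the breaking bond, C5-H5 reaches half of its change at 30% of the stretch of the path in which the bonds change. For the ring-closing bond, C3-C5 reaches half of its change at 47% of that stretch. As for the order of these two, along the path C3-C5 lags behind C5-H5.

What remains is the product end of the stretch. Things to check there: whether H5 has let go of C5, how it sits on C7, and what distance still separates C3 and C5 while their bond order is read off. Computed for that end, at 99% of the stretch of the path in which the bonds change the electronic energy at B3LYP-D3(BJ)/def2-SVP in the gas phase is 5.7 kcal/mol below the minimum at the reactant end of the path, with C7-H5 at 1.13 Å (bond order 0.93), C3-C5 at 2.17 Å (0.88), C5-H5 at 2.15 Å (0.00).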